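`CC[N+:2](=[CH2:1])[O-:6].CCC[C:5]#[N:8]`

An ethyl group sits on N2 and two hydrogens sit on C1 of the nitrone, and a propyl group sits on C5 of the nitrile, in `CC[N+:2](=[CH2:1])[O-:6].CCC[C:5]#[N:8]>>CCC[C:5]1=[N:8][CH2:1][N:2](CC)[O:6]1`. The step drawn here, read from left to right, is a 1,3-dipolar cycloaddition of a nitrone to a nitrile.

What does the nitrone bring to the step? It brings a chain of three atoms: C1, N2 and O6. C1 is a methylene end, joined to N2 by a double bond. N2 bears the ethyl group and the formal positive charge. O6 is bonded to N2 alone and bears the formal negative charge.

What does the nitrile bring? It brings C5 and N8, joined by a triple bond. C5 bears the propyl group, a chain of three carbons, and N8 stands at the end of the molecule with no substituent. Neither atom carries a formal charge.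

Which bonds change? Two bonds form. C1-N8 joins the methylene end of the nitrone to the nitrile nitrogen, and O6-C5 joins the nitrone oxygen to the nitrile carbon. C1-N2 drops to a single bond, and N8-C5 drops to a double bond. N2-O6 is drawn as a single bond on both sides of the arrow. At the saddle point, the reacting atoms C1, N2, O6, C5 and N8 form a ring of five atoms.

What is new in the product? The molecule `CCC[C:5]1=[N:8][CH2:1][N:2](CC)[O:6]1` has a five-membered ring holding one oxygen and two nitrogens. N2 and O6 now carry no formal charge, and C1 now stands between two nitrogens.

On geometries from B3LYP-D3(BJ)/def2-SVP throughout: electronic energies in the gas phase, with barriers from the separated molecules. From B3LYP-D3(BJ)/def2-SVP to ωB97M-V/def2-TZVP this step's barrier goes from 10.6 kcal/mol to 13.8 kcal/mol: by +3.2 kcal/mol. For that change the class's median is +3.2 kcal/mol over 36 steps computed alike; eight of ten lie between +1.3 kcal/mol and +4.0 kcal/mol; this step lies inside that span. A next step of this class computed alike: its barrier at B3LYP-D3(BJ)/def2-SVP plus the class's median, give or take 1.9 kcal/mol, is what to expect at ωB97M-V/def2-TZVP: it held in eight of ten or more of these steps. For this step the sum is 13.8 kcal/mol and the barrier at ωB97M-V/def2-TZVP 13.8 kcal/mol: 0.0 kcal/mol apart, within the allowance; taken as it is, the barrier at B3LYP-D3(BJ)/def2-SVP misses that at ωB97M-V/def2-TZVP by 3.2 kcal/mol; this step is itself among the 36 steps counted.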